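Study notes, one step, several levels. Start with the groups on the reacting atoms, in `C[C:3](C)([NH2:6])[CH3:4]` and `[O:1]=[N:8][NH2:5]`. C3 carries two methyl groups, the amino nitrogen N6 and C4, itself a methyl carbon that holds H4. In the second molecule, N8 carries O1 through a double bond and also holds the amino nitrogen N5. The whole step as drawn: `C[C:3](C)([NH2:6])[CH3:4].[O:1]=[N:8][NH2:5]>>C[C:3](C)=[CH2:4].[OH:1][N:8]([NH2:5])[NH2:6]`.

Reading one side against the other: N6-N8 forms and H4-O1 forms. C3-N6 breaks and C4-H4 breaks. That makes two bonds formed and two broken. C3-C4 rises to a double bond, and N8-O1 drops to a single bond. So N6 passes from carbon to N8, H4 passes from C4 to O1, and N8 ends up carrying O1, N5 and N6.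

The saddle point and the minima on both sides were optimised at B3LYP-D3(BJ)/def2-SVP, and every other level here is a single point on those geometries. At that saddle point six of the named atoms form a ring, C3, C4, H4, O1, N8 and N6, and N5-N8, a bond that changes, lies outside it.

Open questions: how high is the barrier for this step? What is the reaction energy? How far does each number differ from one level to the next?

Energies are given in electronic energy at B3LYP-D3(BJ)/def2-SVP in the gas phase, unless something else is named, and a barrier is counted from the separated molecules. For the geometry's own level the calculation gives a barrier in electronic energy above the separated molecules at B3LYP-D3(BJ)/def2-SVP in the gas phase that comes to 73.1 kcal/mol. Its companion figure is a reaction energy of 37.3 kcal/mol in electronic energy between the separate, relaxed molecules of the two sides at B3LYP-D3(BJ)/def2-SVP in the gas phase.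

The first single point strips the dispersion term away, keeping the basis set. Here the calculation arrives at a barrier in electronic energy above the separated molecules at B3LYP/def2-SVP//B3LYP-D3(BJ)/def2-SVP in the gas phase that comes to 77.8 kcal/mol. The same single points yield a reaction energy of 35.7 kcal/mol in electronic energy between the separate, relaxed molecules of the two sides at B3LYP/def2-SVP//B3LYP-D3(BJ)/def2-SVP in the gas phase. How much of the barrier belongs to that term? At B3LYP-D3(BJ)/def2-SVP, in electronic energy, the D3(BJ) dispersion term lowers the barrier, counted from the separated molecules, by 4.8 kcal/mol.

Two levels remain, each with another functional and another basis set. The first of them returns a barrier in electronic energy above the separated molecules at M06-2X/def2-TZVP//B3LYP-D3(BJ)/def2-SVP in the gas phase that comes to 76.9 kcal/mol, and for the two sides it returns a reaction energy of 33.5 kcal/mol in electronic energy between the separate, relaxed molecules of the two sides at M06-2X/def2-TZVP//B3LYP-D3(BJ)/def2-SVP in the gas phase. Against the geometry's own level, going from B3LYP-D3(BJ)/def2-SVP to M06-2X/def2-TZVP//B3LYP-D3(BJ)/def2-SVP, in electronic energy in the gas phase, raises the barrier, counted from the separated molecules, by 3.8 kcal/mol.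

The other one has a barrier in electronic energy above the separated molecules at ωB97M-V/def2-TZVP//B3LYP-D3(BJ)/def2-SVP in the gas phase that comes to 77.7 kcal/mol, and for the two sides it has a reaction energy of 35.4 kcal/mol in electronic energy between the separate, relaxed molecules of the two sides at ωB97M-V/def2-TZVP//B3LYP-D3(BJ)/def2-SVP in the gas phase. Against the geometry's own level again, going from B3LYP-D3(BJ)/def2-SVP to ωB97M-V/def2-TZVP//B3LYP-D3(BJ)/def2-SVP, in electronic energy in the gas phase, raises the barrier, counted from the separated molecules, by 4.7 kcal/mol.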